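`C[N:4]=[N+:9]=[N-:5].N#Cc1cccc([C:3]#[CH:7])c1>>C[n:4]1[n:9][n:5][cH:7][c:3]1-c1cccc(C#N)c1`

`C=C[N:4]=[N+:9]=[N-:5].N#Cc1cccc([C:3]#[CH:7])c1>>C=C[n:4]1[n:9][n:5][cH:7][c:3]1-c1cccc(C#N)c1`

As drawn, from left to right, either reaction is a 1,3-dipolar cycloaddition of an azide to an alkyne.

One thing differs between the two drawings: the methyl member carries a methyl group on N4 of the azide, and the vinyl member carries a vinyl group there, joined to N4 through one of its two alkene carbons. The azide is a chain of three nitrogens, N4, N9 and N5, with the formal plus charge on the middle atom N9 and the formal minus charge on the end atom N5. The alkyne partner is the same molecule in both members: a benzene ring bearing a terminal alkyne and a cyano group, meta to each other. C3 is the alkyne carbon bonded to the benzene ring; C7 is the end carbon and bears the hydrogen. Two bonds form, alike in both members: N4-C3 and N5-C7. As drawn, none breaks. C3-C7, a triple bond in the alkyne, ends up as a bond of the new ring. The changed group sits directly on N4, an atom that gains a bond. Each product is a triazole, a five-membered ring of three nitrogens and two carbons. In it, N4 holds the methyl or vinyl group, C3 holds the benzene ring with its cyano group, and C7 keeps its hydrogen.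

The two barriers have the same kind of zero: the separated molecules; the barriers are given in electronic energy, in the gas phase; no structure is optimised anew for either level: the geometries are those of B3LYP-D3(BJ)/def2-SVP; gaps of 1.0 kcal/mol or less are left uncalled.

At M06-2X/def2-TZVP one finds a barrier of 21.2 kcal/mol for the methyl member and of 22.5 kcal/mol for the vinyl member: the methyl member has the lower barrier, by 1.3 kcal/mol.

For the methyl member the barrier at ωB97M-V/def2-TZVP is 18.7 kcal/mol, for the vinyl member it is 19.8 kcal/mol: the methyl member has the lower barrier, by 1.1 kcal/mol.

The methyl member's barrier moves by -2.5 kcal/mol from M06-2X/def2-TZVP to ωB97M-V/def2-TZVP, the vinyl member's by -2.7 kcal/mol; taken as the vinyl member's barrier less the methyl member's, the gap is +1.3 kcal/mol at M06-2X/def2-TZVP and +1.1 kcal/mol at ωB97M-V/def2-TZVP, a move of 0.2 kcal/mol.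

Across 420 counted pairs of 327 reactions in this class, the same change of level moves a barrier by 2.6 kcal/mol in the median and a pair's gap by 0.1 kcal/mol, sizes without sign; eight of ten gaps move by 0.3 kcal/mol or less; among the 229 pairs with a called gap at M06-2X/def2-TZVP the order is the same at ωB97M-V/def2-TZVP for 217, the other way round for none and too close to call for 12; this pair is among those counted.

Where a further pair of the class comes in, the estimate of the gap at ωB97M-V/def2-TZVP is the gap at M06-2X/def2-TZVP, to within 0.3 kcal/mol in eight cases of ten; a single barrier is another matter: its median move, 2.6 kcal/mol, is at least twice the gap's, 0.1 kcal/mol; none of these numbers says how accurate either level is.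

Worked on this pair: a move of 0.2 kcal/mol, within the allowance of 0.3 kcal/mol; the pair's order holds: the methyl member has the lower barrier at M06-2X/def2-TZVP and at ωB97M-V/def2-TZVP.

How often such an estimate holds was counted on some computed cases of the class; for further cases it may hold less often.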